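Notes to self on the ring closure `C[C:8](C)=[N:7]/[C:5](C)=[N:9]/N>>C[C:8]1(C)[N:7]=[C:5](C)[N:9]1N`. Start with what sits where in `C[C:8](C)=[N:7]/[C:5](C)=[N:9]/N`. C8 carries two methyl groups and is double-bonded to N7. N7 is single-bonded to C5, which carries one methyl group and is double-bonded to N9. N9 bears the amino group. So the reacting atoms make a chain of four, with C8 and N9 as its ends.

In the product `C[C:8]1(C)[N:7]=[C:5](C)[N:9]1N` the ends are joined, so a ring of four atoms results. C8-N9 forms. C8-N7 drops to a single bond. C5-N7 rises to a double bond. C5-N9 drops to a single bond. Nothing leaves the molecule, and the methyl groups and the amino group stay on the atoms that held them.

What would one expect from the drawing alone? The forecaster reasoned that N9 would attack C8 through its lone pair, and that the amino group should make N9 a better nucleophile. The forecaster thought that the chain would have to twist out of its conjugated arrangement to bring the ends near each other, and that this should cost conjugation. The forecaster judged that a small ring made from an open conjugated chain should lie above the reactant in energy. From that it reasoned that the transition state should look like the product. For the height of the barrier, the forecaster argued that such closures should demand a good part of a pi bond's worth of energy, and that the lone pair would ease this. The forecaster expected bond formation and twisting to go along with each other, with nothing else made or broken on the way.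

Now along the path. Two conventions to fix at this point: energies are given in electronic energy at B3LYP-D3(BJ)/def2-SVP in the gas phase, unless something else is named, and a barrier is counted from the minimum at the reactant end of the path; the charges are IAO charges and the bond orders are of Wiberg's kind, in the IAO basis.

The thing to watch on the way up is the gap between the two chain ends. The calculation gives this on the climb: 26% into the stretch of the path in which the bonds change, the electronic energy at B3LYP-D3(BJ)/def2-SVP in the gas phase stands at 26.8 kcal/mol above the minimum at the reactant end of the path; C8-N9 is 2.27 Å long (bond order 0.22).

Next question: how high is the top? The calculation gives a barrier of 30.2 kcal/mol in electronic energy above the minimum at the reactant end of the path at B3LYP-D3(BJ)/def2-SVP in the gas phase. Beside it stands a barrier of 29.8 kcal/mol in electronic energy above the minimum at the reactant end of the path at ωB97M-V/def2-TZVP//B3LYP-D3(BJ)/def2-SVP in the gas phase. On the height: the blind forecast of 38.0 kcal/mol for the barrier in electronic energy above the minimum at the reactant end of the path at B3LYP-D3(BJ)/def2-SVP in the gas phase came out 7.8 kcal/mol too high.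

Where does the top lie along the bond changes? By the calculation, the transition state comes at 49% of the stretch of the path in which the bonds change. On the placement: the blind forecast that the transition state would be late does not hold: judged by how far the bond changes have come, the transition state is central.

Past the top, look again at the new bond, now at the product end of the stretch. There the calculation has the following: 99% into the stretch of the path in which the bonds change, the electronic energy at B3LYP-D3(BJ)/def2-SVP in the gas phase stands at 16.7 kcal/mol above the minimum at the reactant end of the path; C8-N9 is 1.59 Å long (bond order 0.85).

Last, the course of the path as a whole: the blind forecast that the path would run in one stage holds: the path runs in one stage.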